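In `COC(OC)[CH2:8][OH:1].C1CC1[CH:7]=[O:5]>>COC(OC)[CH:8]=[O:1].C1CC1[CH2:7][OH:5]`, the bonds H8-C7 and H1-O5 form, and the bonds H8-C8 and O1-H1 break. As drawn, from left to right, this step is an uncatalysed transfer of two hydrogens from an alcohol to a carbonyl group.

Which atoms carry the change? H8 starts on C8 and ends on C7. H1 starts on O1 and ends on O5. All four bonds that form or break are bonds to hydrogen. C8-O1 rises to a double bond, and C7-O5 drops to a single bond. The alcohol `COC(CO)OC` becomes the aldehyde `COC(C=O)OC`, and the aldehyde `O=CC1CC1` becomes the alcohol `OCC1CC1`. Neither the three-membered ring nor the two methoxy groups change any bond as drawn.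

The structures leave four questions open. How high is the barrier of this step? From which point is it counted? What becomes of it at other levels? Where does the step lead?

The height comes first, and a height needs a zero. What follows is electronic energy at ωB97M-V/def2-TZVP on geometries from B3LYP-D3(BJ)/def2-SVP in the gas phase, with each barrier counted from the separated molecules, wherever nothing else is named. Counted in this way, the step faces a barrier of 32.1 kcal/mol in electronic energy above the separated molecules at ωB97M-V/def2-TZVP//B3LYP-D3(BJ)/def2-SVP in the gas phase.

From which minimum can the count begin? From the complex, the step faces a barrier of 37.3 kcal/mol in electronic energy above the complex of the two partners at ωB97M-V/def2-TZVP//B3LYP-D3(BJ)/def2-SVP in the gas phase.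

How far apart do the two zeros lie on the level of the geometries themselves? Counted from the complex of the two partners the barrier in electronic energy at B3LYP-D3(BJ)/def2-SVP in the gas phase is 7.7 kcal/mol higher than counted from the separated molecules. One caution: in a basis of this size each partner borrows the other's basis functions once the two are close, which lowers the complex and the transition state by a few kcal/mol against the separated molecules (basis-set superposition).

What do other levels give for the same structures? With the saddle point and the minima on both sides kept as optimised at B3LYP-D3(BJ)/def2-SVP, the barrier in electronic energy above the separated molecules in the gas phase comes to 23.7 kcal/mol at B3LYP-D3(BJ)/def2-SVP, 31.2 kcal/mol at M06-2X/6-31G(d), 31.3 kcal/mol at ωB97X-D/6-311+G(d,p) and 32.1 kcal/mol at ωB97M-V/def2-TZVP.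

How does each of two of these levels stand against the level of the geometries? Taken as a shift, with B3LYP-D3(BJ)/def2-SVP as the reference, M06-2X/6-31G(d)//B3LYP-D3(BJ)/def2-SVP gives a barrier, counted from the separated molecules, that is 7.5 kcal/mol higher, in electronic energy in the gas phase. And with B3LYP-D3(BJ)/def2-SVP as the reference, ωB97X-D/6-311+G(d,p)//B3LYP-D3(BJ)/def2-SVP gives a barrier, counted from the separated molecules, that is 7.6 kcal/mol higher, in electronic energy in the gas phase.

Where does the step lead, once both hydrogens have crossed? The step has a reaction energy of 6.5 kcal/mol in electronic energy between the minima at the two ends of the path at ωB97M-V/def2-TZVP//B3LYP-D3(BJ)/def2-SVP in the gas phase. The path also has a reaction energy of 6.0 kcal/mol in electronic energy between the minima at the two ends of the path at B3LYP-D3(BJ)/def2-SVP in the gas phase.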